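I start with the rings. I see `[c:8]1(Cl)[c:3](-[c:2]2[c:5](=O)oc3c([c:7]2[CH3:1])ccc(O)c3)[cH:6]cc(O)c1`, case A: a benzene ring fused to a lactone ring, with C2 of the lactone ring bonded to C3 of a separate benzene ring. Then I see `c1cc[c:15](Cl)[c:13]([c:14]1[F:16])-[c:9]1[c:11](=[O:12])c2c(cc(OC(/C=C/c3csc(C)n3)=O)cc2)o[c:10]1C`, case B: a benzene ring fused to a pyranone ring, with C9 of the pyranone ring bonded to C13 of a separate benzene ring. In each the step is the passage of two linked aromatic rings through one plane. I compare the moving parts before anything else. On the fused side the axes look alike, with the same pair of groups flanking each. On the separate ring they part ways, and I need the atoms one by one. Both energies and geometries rest on OrbMol v2, which is a neural network potential. I take the first drawing now. Around C2-C3 of case A, C7 bears a methyl group, C5 bears a carbonyl oxygen, C8 bears a chlorine and C6 bears a hydrogen. The lactone ring oxygen is bonded to C5 as well. Now I spin the separate ring through the plane of the fused rings. Going through the plane brings C7 of case A past C6 and C5 past C8. At the transition state the angle between the two ring planes of case A comes to 7°; it is about 75° in the form it leaves and about 80° in the form it reaches. Which pair of atoms meets on the edge with the methyl group? On the edge where C7 of case A faces C6, the closest contact at the transition state is H1···H6 at 2.03 Å. Now I want the energy. The scale is gas-phase electronic energy, from the first minimum. I read a 26.8 kcal/mol barrier for case A. A single starting conformer stands behind each barrier. End minus start of case A comes to 0.2 kcal/mol, and the two count as level. I turn to the second drawing. Around C13-C9 of case B, C10 bears a methyl group, C11 bears a carbonyl oxygen, C14 bears a fluorine and C15 bears a chlorine. Here the ring oxygen is bonded to C10, and C11 is a ketone carbon with carbon neighbours. I run the same spin. In the flat form of case B C14 lines up with C11, and C15 with C10. In the form it leaves the twist of one ring against the other of case B is about 70°, at the transition state 9°, in the form it reaches about 70°. Which pair of atoms meets on the edge with the fluorine? On the edge where C14 of case B faces C11, the closest contact at the saddle point is F16···O12 at 2.47 Å. The second calculation yields a 34.3 kcal/mol barrier for case B. End minus start of case B comes to 0.2 kcal/mol, and the two count as level. One word on the method behind these values. The potential aims to copy ωB97M-V with def2-TZVPD. I keep my bookkeeping honest before comparing. Each molecule has one computed saddle point here, and more may exist. Which case costs more? Case B has the higher barrier, 7.5 kcal/mol above that of case A. I look away from the axis one last time: case B carries an ester arm with a vinyl link ending in a thiazole ring, and case A carries a hydroxy group on each benzene ring, the one on the separate ring opposite C3. These molecules differ in more than the groups beside the axis.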